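How high is the barrier of the step below, and which number does the word barrier stand for here?

In the step `COC(=O)[C:7]1=[C:3](c2ccc(Cl)cc2)[CH2:8][C:6](=[O:2])[CH2:1]1>>COC(=O)[C:7]([C:3](c1ccc(Cl)cc1)=[CH2:8])=[CH2:1].[C-:6]#[O+:2]`, the ester group sits on C7 and the chlorophenyl group on C3, the two carbons of the ring double bond. C1 and C8 are methylene carbons, C1 next to C7 and C8 next to C3, and each is bonded to the ketone carbon C6, which bears O2. These five carbons make a five-membered ring. C8-C6 and C1-C6 break, and C6 leaves with O2 as carbon monoxide. C8-C3 and C7-C1 each rise to a double bond, C6-O2 rises to a triple bond, and C3-C7 drops to a single bond. The step drawn here, read from left to right, is a cheletropic loss of carbon monoxide from a cyclic ketone to a diene.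

The forecaster reasoned that breaking two carbon-carbon single bonds would be costly, with only the triple bond of carbon monoxide and one new pi bond to gain. It expected the ester and chlorophenyl groups to temper that cost a little by conjugation. The forecaster reasoned that the whole step would cost energy, since two single bonds would be traded for weaker pi bonding. It assumed that a poorly conjugated diene could recover little of that cost.

For the answer, barriers are counted from the reactant at its lowest located minimum; unless something else is named they are given in electronic energy, in the gas phase, at ωB97M-V/def2-TZVP//B3LYP-D3(BJ)/def2-SVP. The calculation finds a 54.9 kcal/mol barrier in electronic energy above the reactant at its lowest located minimum at ωB97M-V/def2-TZVP//B3LYP-D3(BJ)/def2-SVP in the gas phase. The blind forecast of 47.0 kcal/mol for the barrier in electronic energy above the reactant at its lowest located minimum at ωB97M-V/def2-TZVP//B3LYP-D3(BJ)/def2-SVP in the gas phase was 7.9 kcal/mol too low.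

What do other levels give on the same structures? On the geometries optimised at B3LYP-D3(BJ)/def2-SVP, the saddle point's and those of the minima on both sides, the barrier in electronic energy above the reactant at its lowest located minimum in the gas phase comes to 54.6 kcal/mol at B3LYP-D3(BJ)/def2-SVP, 52.8 kcal/mol at M06-2X/6-311+G(d,p), 62.5 kcal/mol at ωB97X-D/def2-SVP, 58.0 kcal/mol at ωB97X-D/def2-TZVP and 54.9 kcal/mol at ωB97M-V/def2-TZVP.

Now take the geometry's own level as the reference. In electronic energy in the gas phase, the change from B3LYP-D3(BJ)/def2-SVP to M06-2X/6-311+G(d,p)//B3LYP-D3(BJ)/def2-SVP lowers the barrier, counted from the reactant at its lowest located minimum, by 1.8 kcal/mol. The other two shifts belong to one functional on two basis sets. In electronic energy in the gas phase, the change from B3LYP-D3(BJ)/def2-SVP to ωB97X-D/def2-SVP//B3LYP-D3(BJ)/def2-SVP raises the barrier, counted from the reactant at its lowest located minimum, by 7.9 kcal/mol. In electronic energy in the gas phase, the change from B3LYP-D3(BJ)/def2-SVP to ωB97X-D/def2-TZVP//B3LYP-D3(BJ)/def2-SVP raises the barrier, counted from the reactant at its lowest located minimum, by 3.5 kcal/mol.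

One last question on the barrier remains. Going from the gas phase to a conductor-like polarizable continuum model of toluene at B3LYP-D3(BJ)/def2-SVP, in electronic energy, raises the barrier, counted from the reactant at its lowest located minimum, by 1.1 kcal/mol. Going from the gas phase to the SMD (solvation model based on density) continuum model of toluene at B3LYP-D3(BJ)/def2-SVP, in electronic energy, raises the barrier, counted from the reactant at its lowest located minimum, by 3.1 kcal/mol. The second solvent comes next. Going from the gas phase to a conductor-like polarizable continuum model of acetonitrile at B3LYP-D3(BJ)/def2-SVP, in electronic energy, raises the barrier, counted from the reactant at its lowest located minimum, by 2.0 kcal/mol. Going from the gas phase to the SMD (solvation model based on density) continuum model of acetonitrile at B3LYP-D3(BJ)/def2-SVP, in electronic energy, raises the barrier, counted from the reactant at its lowest located minimum, by 3.9 kcal/mol.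

That leaves the far side of the saddle point. The step ends with a reaction energy of 23.5 kcal/mol in electronic energy between the minima at the two ends of the path at ωB97M-V/def2-TZVP//B3LYP-D3(BJ)/def2-SVP in the gas phase. The path carries a reaction energy of 28.8 kcal/mol in electronic energy between the minima at the two ends of the path at B3LYP-D3(BJ)/def2-SVP in the gas phase. The two sides show a reaction energy of 25.2 kcal/mol in electronic energy between the separate, relaxed molecules of the two sides at ωB97M-V/def2-TZVP//B3LYP-D3(BJ)/def2-SVP in the gas phase. The blind forecast of 20.0 kcal/mol for the reaction energy in electronic energy between the separate, relaxed molecules of the two sides at ωB97M-V/def2-TZVP//B3LYP-D3(BJ)/def2-SVP in the gas phase was 5.2 kcal/mol too low.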